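Student: When these two molecules add to each other, what happens bond by bond along the path, and where does the top of the climb lie?

Let us begin at the reactant end, where every bond is still as drawn. One partner is `N#C[c:4]1[cH:3][cH:1]o[cH:6]1`, a five-membered ring with one oxygen atom in it. C1 and C6 are the two ring carbons next to that oxygen, C3 is the neighbour of C1, and C4, which bears the cyano group, stands between C3 and C6. The other partner is `N/C(=[O+]\[B-](F)(F)F)[CH:2]=[CH2:8]`. Its carbon-carbon double bond is C2-C8. C8 is the methylene end, and C2 carries the amide carbon, whose oxygen holds the trifluoroborate unit.

Now look at the product, `N#C[C:4]1=[CH:3][C@H:1]2O[C@@H:6]1[CH2:8][C@H:2]2/C(N)=[O+]/[B-](F)(F)F`. Two bonds form: C1-C2 and C6-C8. Within the old ring, C1-C3 drops to a single bond, C4-C6 drops to a single bond, and C3-C4 rises to a double bond. In the alkene, C2-C8 drops to a single bond. The oxygen of the old ring now bridges C1 and C6, so the product is bicyclic. At the transition state the reacting atoms form a ring of six atoms, and the arrangement is endo, with the amide carbonyl group s-cis to the C2-C8 double bond and with boron anti.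

The drawings leave several things open. Do the two new bonds close together or one after the other? Where on the path does the transition state lie? How high is it?

Two conventions are needed for the walk. On energies: unless something else is named, an energy here is an electronic energy at B3LYP-D3(BJ)/def2-SVP in the gas phase, and a barrier is counted from the complex of the two partners. On the bonds: the bond orders are of Wiberg's kind, in the IAO basis and the charges are IAO charges.

Take a point near the start of the stretch and look at the two gaps, C1 to C2 and C6 to C8. There, 3% into the stretch of the path in which the bonds change, the electronic energy at B3LYP-D3(BJ)/def2-SVP in the gas phase stands at 4.9 kcal/mol above the complex of the two partners; C1-C2 is 2.88 Å long (bond order 0.03), C6-C8 is 2.58 Å long (0.08).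

Next, look for the top of the energy profile and again at the same two contacts. In the calculation, the transition state comes at 48% of the stretch of the path in which the bonds change. At that place, 48% into the stretch of the path in which the bonds change, the electronic energy at B3LYP-D3(BJ)/def2-SVP in the gas phase stands at 17.8 kcal/mol above the complex of the two partners; C1-C2 is 2.56 Å long (bond order 0.21), C6-C8 is 1.86 Å long (0.59). The height of this saddle point comes out as a 17.8 kcal/mol barrier in electronic energy above the complex of the two partners at B3LYP-D3(BJ)/def2-SVP in the gas phase. A single-point energy on the same geometry gives a 21.9 kcal/mol barrier in electronic energy above the complex of the two partners at ωB97M-V/def2-TZVP//B3LYP-D3(BJ)/def2-SVP in the gas phase.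

Beyond the top, what remains to be looked at is the product end of the stretch. Watch the same two distances and their bond orders once more, and note where the energy stands. On the computed path, 100% into the stretch of the path in which the bonds change, the electronic energy at B3LYP-D3(BJ)/def2-SVP in the gas phase stands at 3.2 kcal/mol above the complex of the two partners; C1-C2 is 1.74 Å long (bond order 0.82), C6-C8 is 1.57 Å long (0.94).

That leaves your question about the sequence of the two new bonds, and the calculation settles it: along the path C6-C8 changes before C1-C2.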